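`C[S@@:9](=[N:6]C(=O)c1ccoc1)[C:4](C)(C)[CH3:5]`

Bonds to account for: H5-N6 has to be made, H5-C5 and C4-S9 have to be broken, all in `C[S@@:9](=[N:6]C(=O)c1ccoc1)[C:4](C)(C)[CH3:5]>>C[S:9][NH:6]C(=O)c1ccoc1.C[C:4](C)=[CH2:5]`. As drawn, from left to right, this step is a syn elimination of a sulfilimine over five centres, the nitrogen taking the beta hydrogen, giving an alkene and a sulfenamide. S9 is drawn as a stereocentre and carries three groups: a methyl group, a tert-butyl group bound through C4, and N6 by a drawn double bond. C4 is the quaternary carbon of that tert-butyl group, with two methyl groups, C5 and S9 on it. C5 is a plain methyl carbon, and H5 is one of its three hydrogens. N6 has no hydrogen in the reactant; beside S9 it bears an acyl group, a carbonyl carbon joined to the beta carbon of a furan ring. On the right stand two molecules. In the sulfenamide, N6 now bears the former H5, the acyl group and S9 by a single bond, and S9 has the methyl group as its other partner. In the alkene, C5-C4 rises to a double bond, which leaves C5 as a methylene end and C4 with its two methyl groups. The two barriers told here count from the reactant at its lowest located minimum; in this class one molecule passes through the saddle point; all at B3LYP-D3(BJ)/def2-SVP in the gas phase, the geometries and harmonic frequencies too. To the electronic barrier is added the change in zero-point energy, the energy that a molecule's vibrations keep even at absolute zero. The correction of -3.6 kcal/mol carries this step's electronic barrier, 20.8 kcal/mol, to the barrier with zero-point energy, 17.2 kcal/mol. -3.7 kcal/mol is the median correction over 95 of the class's steps, and -3.9 kcal/mol to -3.5 kcal/mol holds four in five of them; the step told here lies inside that range. With only the electronic barrier of a further step in hand: take off 3.7 kcal/mol, keep 0.2 kcal/mol as margin; at least four of five counted steps lay inside. Applied here the rule yields 17.1 kcal/mol, the calculation 17.2 kcal/mol; that leaves 0.1 kcal/mol, which is inside the margin. With the geometries unchanged, a better level, ωB97M-V/def2-TZVP, gives this step an electronic barrier of 33.0 kcal/mol.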